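One bond has to be made in `COC(OC)/[N:2]=[C:9](\C)[N:5]=[N+:6]=[N-:4]>>COC(OC)[n:2]1[c:9](C)[n:5][n:6][n:4]1`: N2-N4, and it closes the ring. C9-N5 gains double-bond character, and N2-C9 and N5-N6 drop to single bonds. N4 is the terminal nitrogen of the azide group. N2 is the nitrogen that carries the dimethoxymethyl group, and C9 carries the methyl group. The ring drawn on the right has five atoms: N2, C9, N5, N6 and N4. As drawn, from left to right, this step is an azide-tetrazole ring closure.

What has to be known before a barrier can mean anything? First, the level at which the structures were found. The saddle point and the minima on both sides were optimised at B3LYP-D3(BJ)/def2-SVP, and every other level here is a single point on those geometries. That leaves three open questions. How high is the barrier at each level? What does the reaction energy come to at each? And how far does each barrier lie from the one at the geometry's own level?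

Barriers are counted from the reactant at its lowest located minimum; unless something else is named they are given in electronic energy, in the gas phase, at B3LYP-D3(BJ)/def2-SVP. The saddle point stands at a barrier of 15.2 kcal/mol in electronic energy above the reactant at its lowest located minimum at B3LYP-D3(BJ)/def2-SVP in the gas phase. What comes out when the basis set is changed and the functional kept? On those geometries the answer is a barrier of 15.3 kcal/mol in electronic energy above the reactant at its lowest located minimum at B3LYP-D3(BJ)/def2-TZVP//B3LYP-D3(BJ)/def2-SVP in the gas phase. And with another functional on those same structures? M06-2X/def2-TZVP puts the saddle point at a barrier of 18.4 kcal/mol in electronic energy above the reactant at its lowest located minimum at M06-2X/def2-TZVP//B3LYP-D3(BJ)/def2-SVP in the gas phase. One level remains to be asked. On the same geometries it brings a barrier of 16.3 kcal/mol in electronic energy above the reactant at its lowest located minimum at ωB97X-D/def2-SVP//B3LYP-D3(BJ)/def2-SVP in the gas phase.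

Now the two ends of the step: where does the tetrazole lie against the open azide? The geometry's own level gives a -14.1 kcal/mol reaction energy in electronic energy between the separate, relaxed molecules of the two sides at B3LYP-D3(BJ)/def2-SVP in the gas phase. Next comes a -12.7 kcal/mol reaction energy in electronic energy between the separate, relaxed molecules of the two sides at B3LYP-D3(BJ)/def2-TZVP//B3LYP-D3(BJ)/def2-SVP in the gas phase. The third entry is a -16.5 kcal/mol reaction energy in electronic energy between the separate, relaxed molecules of the two sides at M06-2X/def2-TZVP//B3LYP-D3(BJ)/def2-SVP in the gas phase. The fourth is a -19.6 kcal/mol reaction energy in electronic energy between the separate, relaxed molecules of the two sides at ωB97X-D/def2-SVP//B3LYP-D3(BJ)/def2-SVP in the gas phase.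

A sceptic still wants each barrier set against the one at the geometry's own level, taken one level at a time. In electronic energy in the gas phase, the change from B3LYP-D3(BJ)/def2-SVP to B3LYP-D3(BJ)/def2-TZVP//B3LYP-D3(BJ)/def2-SVP moves the barrier, counted from the reactant at its lowest located minimum, by 0.2 kcal/mol, which counts as about the same. For the next level, in electronic energy in the gas phase, the change from B3LYP-D3(BJ)/def2-SVP to M06-2X/def2-TZVP//B3LYP-D3(BJ)/def2-SVP raises the barrier, counted from the reactant at its lowest located minimum, by 3.2 kcal/mol. For the remaining one, in electronic energy in the gas phase, the change from B3LYP-D3(BJ)/def2-SVP to ωB97X-D/def2-SVP//B3LYP-D3(BJ)/def2-SVP raises the barrier, counted from the reactant at its lowest located minimum, by 1.2 kcal/mol.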